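Take a look at the step on the board: `CC[C:8]#[N+:4][N-:5]C.FC(F)(F)[C:2]#[CH:6]>>CC[c:8]1[n:4][n:5](C)[c:2](C(F)(F)F)[cH:6]1`. What sits on the reacting atoms? In the left-hand partner, `CC[C:8]#[N+:4][N-:5]C`, you have a chain of three atoms, C8, N4 and N5. An ethyl group stands on C8, and a methyl group stands on N5. N4, in the middle, carries no group at all. As drawn, it bears the formal positive charge, and N5 bears the formal negative one. A triple bond joins C8 and N4, and a single bond joins N4 and N5.

Now the other partner, `[CH:6]#[C:2]C(F)(F)F`. Its two reacting atoms are C2 and C6, joined by a triple bond. C2 carries the trifluoromethyl group, and C6 carries a hydrogen.

What has to happen to reach the product? Look at `CC[c:8]1[cH:6][c:2](C(F)(F)F)[n:5](C)[n:4]1`. The atoms C8, N4, N5, C2 and C6 now stand in a five-membered ring, with no formal charge left on any atom. Which new bonds does that take? There are two: C8-C6 forms and N5-C2 forms. Each of them links one partner to the other, and the two ends of the chain meet the two carbons of the triple bond. No bond breaks outright, and N4 gains no new neighbour.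

And where do the groups end up? The ethyl group stays on C8, which is now bonded to C6 with its hydrogen. The trifluoromethyl group stays on C2, which is now bonded to N5 with its methyl group. At the saddle point the reacting atoms form a ring of five atoms. How high is the barrier to that saddle point?

No structure was relaxed in a solvent: each number there rests on single points at the gas-phase geometries and is set against the gas phase; energies are electronic, at B3LYP-D3(BJ)/def2-SVP, the barrier counted from the complex of the two partners; 0.5 kcal/mol or less counts as about the same. The calculation gives a barrier of 4.4 kcal/mol in the gas phase. For acetonitrile, the conductor-like model lowers the barrier by 0.3 kcal/mol; SMD lowers it by 0.2 kcal/mol: both count as about the same as in the gas phase. For toluene, the conductor-like model lowers the barrier by 0.1 kcal/mol; SMD leaves it unchanged to the tenth of a kcal/mol: both count as about the same as in the gas phase. In the conductor-like model the barrier comes out about the same in acetonitrile and in toluene: 0.2 kcal/mol apart. The charges are IAO charges. The labelled atoms are C8, N4 and N5 of the chain and C2 and C6 of the alkyne: at them C8-C6 and N5-C2 form, while C8-N4, N4-N5 and C6-C2 change their bond order. At the transition state the labelled atoms bear 0.11 e less charge, signs aside, than at the reactant end of the path. In every 100 steps computed alike whose labelled atoms bear over 0.10 e less charge, signs aside, at the transition state, acetonitrile in the conductor-like model lowers the barrier in 31, raises it in 33 and leaves it about the same in 36: this step belongs to the 36 with about the same barrier; in SMD acetonitrile leaves this step's barrier about the same.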